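Let us start with what hangs on the reacting atoms of `c1ccc([C@H:5]([CH:1]=[CH2:8])[O:6][C:3]#[N:7])cc1`. C5 carries a phenyl ring, the vinyl group made of C1 and C8, and the oxygen O6 of a cyanate group. O6 is tied to C3, and C3 is triply bonded to N7. In the product `c1ccc(/[CH:5]=[CH:1]/[CH2:8][N:7]=[C:3]=[O:6])cc1` the nitrogen sits on C8 and the phenyl ring is attached to an alkene carbon. Reading the two drawings against each other, N7-C8 forms and O6-C5 breaks. C5-C1 and O6-C3 rise to double bonds, while C1-C8 drops to a single bond and C3-N7 drops to a double bond. At the transition state the reacting atoms form a ring of six atoms.

How high is the climb? The forecaster reasoned that the phenyl ring on C5 would ease the departure of the oxygen, since a benzylic carbon should tolerate partial positive character. It reasoned that the new double bond would end up conjugated with the ring, and that this pull toward the product should bring the barrier down further. For the reaction energy the forecaster expected a large release, with the change from cyanate to isocyanate as the main driver and the conjugation added to it.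

Now we need a convention: the level is ωB97M-V/def2-TZVP//B3LYP-D3(BJ)/def2-SVP in the gas phase and the energies are given in electronic energy, unless something else is named; a barrier is counted from the reactant at its lowest located minimum. Our saddle point then stands at a 14.7 kcal/mol barrier in electronic energy above the reactant at its lowest located minimum at ωB97M-V/def2-TZVP//B3LYP-D3(BJ)/def2-SVP in the gas phase. On the height of the climb, the blind forecast of 18.0 kcal/mol for the barrier in electronic energy above the reactant at its lowest located minimum at ωB97M-V/def2-TZVP//B3LYP-D3(BJ)/def2-SVP in the gas phase was 3.3 kcal/mol too high. The blind forecast of -30.0 kcal/mol for the reaction energy in electronic energy between the separate, relaxed molecules of the two sides at ωB97M-V/def2-TZVP//B3LYP-D3(BJ)/def2-SVP in the gas phase was 1.6 kcal/mol too low, which counts as a hit.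

We walk next through the kinds of energy. With the vibrational ground level included we have a 13.9 kcal/mol barrier in electronic energy with zero-point energy above the reactant at its lowest located minimum at ωB97M-V/def2-TZVP//B3LYP-D3(BJ)/def2-SVP in the gas phase. The enthalpy of activation is the difference in enthalpy between the saddle point and the reactant, thermal energy included. Here it comes as a 13.6 kcal/mol barrier in enthalpy above the reactant at its lowest located minimum at ωB97M-V/def2-TZVP//B3LYP-D3(BJ)/def2-SVP in the gas phase. In free energy we write down a 14.9 kcal/mol barrier in free energy (harmonic, 1 atm) above the reactant at its lowest located minimum at ωB97M-V/def2-TZVP//B3LYP-D3(BJ)/def2-SVP in the gas phase. Treating the low modes differently, we get a 14.4 kcal/mol barrier in free energy (low modes after Grimme, 1 atm) above the reactant at its lowest located minimum at ωB97M-V/def2-TZVP//B3LYP-D3(BJ)/def2-SVP in the gas phase. Changing the standard state leaves us with a 14.4 kcal/mol barrier in free energy (low modes after Grimme, 1 M) above the reactant at its lowest located minimum at ωB97M-V/def2-TZVP//B3LYP-D3(BJ)/def2-SVP in the gas phase.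

Finally the levels of theory: on the geometries optimised at B3LYP-D3(BJ)/def2-SVP, the saddle point's and those of the minima on both sides, the barrier in electronic energy above the reactant at its lowest located minimum in the gas phase comes to 9.2 kcal/mol at B3LYP-D3(BJ)/def2-SVP, 6.8 kcal/mol at B3LYP-D3(BJ)/def2-TZVP, 17.9 kcal/mol at M06-2X/6-31G(d) and 14.7 kcal/mol at ωB97M-V/def2-TZVP. Against the geometry's own level, going from B3LYP-D3(BJ)/def2-SVP to B3LYP-D3(BJ)/def2-TZVP//B3LYP-D3(BJ)/def2-SVP, in electronic energy in the gas phase, lowers the barrier, counted from the reactant at its lowest located minimum, by 2.4 kcal/mol. With the other functional, going from B3LYP-D3(BJ)/def2-SVP to M06-2X/6-31G(d)//B3LYP-D3(BJ)/def2-SVP, in electronic energy in the gas phase, raises the barrier, counted from the reactant at its lowest located minimum, by 8.7 kcal/mol.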